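`O=[c:3]1[o:7][c:8](-c2ccc(-c3cccc(Cl)c3)o2)[n:6][s:9]1`

Take the five-membered ring on the left of this reaction and walk round it with me. C3 carries the carbonyl oxygen and is bonded to O7 and S9. C8 is bonded to O7 and N6, and it is the ring atom that bears the substituent: a furan ring, which in turn carries a chlorophenyl group. Now write the step out in full: `O=[c:3]1[o:7][c:8](-c2ccc(-c3cccc(Cl)c3)o2)[n:6][s:9]1>>O=[C:3]=[O:7].Clc1cccc(-c2ccc([C:8]#[N+:6][S-:9])o2)c1`. The step drawn here, read from left to right, is a loss of carbon dioxide from a 1,3,4-oxathiazol-2-one to a nitrile sulfide.

What has to happen to the bonds? Two ring bonds break, C8-O7 and S9-C3. Then C3 leaves with both of its oxygens, and C3-O7 rises to a double bond. What stays behind on the furan ring is a chain of C8, N6 and S9, drawn with a triple bond between C8 and N6, a positive formal charge on N6 and a negative formal charge on S9.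

Where does the energy come from? The saddle point and the minima on both sides were optimised at B3LYP-D3(BJ)/def2-SVP, and every other level in this case is a single point on those geometries. So you can ask two things. How high is the barrier at each level? And how far apart do the numbers lie? What follows is electronic energy at B3LYP-D3(BJ)/def2-SVP in the gas phase wherever nothing else is named, with each barrier counted from the reactant at its lowest located minimum.

Start with the shifts, one level at a time. In the calculation, set against B3LYP-D3(BJ)/def2-SVP, M06-2X/6-311+G(d,p)//B3LYP-D3(BJ)/def2-SVP raises the barrier, counted from the reactant at its lowest located minimum, by 4.8 kcal/mol, both in electronic energy in the gas phase. Next comes a level with the same functional and another basis set: set against B3LYP-D3(BJ)/def2-SVP, M06-2X/6-31G(d)//B3LYP-D3(BJ)/def2-SVP raises the barrier, counted from the reactant at its lowest located minimum, by 8.0 kcal/mol, both in electronic energy in the gas phase. Last comes the level that shares the basis set of the geometry: set against B3LYP-D3(BJ)/def2-SVP, PBE0-D3(BJ)/def2-SVP//B3LYP-D3(BJ)/def2-SVP raises the barrier, counted from the reactant at its lowest located minimum, by 6.3 kcal/mol, both in electronic energy in the gas phase.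

And the barriers themselves? On the geometries optimised at B3LYP-D3(BJ)/def2-SVP, the saddle point's and those of the minima on both sides, the barrier in electronic energy above the reactant at its lowest located minimum in the gas phase comes to 35.2 kcal/mol at B3LYP-D3(BJ)/def2-SVP, 40.0 kcal/mol at M06-2X/6-311+G(d,p), 43.2 kcal/mol at M06-2X/6-31G(d) and 41.5 kcal/mol at PBE0-D3(BJ)/def2-SVP.

Now turn to the two separate products, carbon dioxide and the nitrile sulfide. What does the right-hand side of the reaction cost you at each level? The level of the geometry gives a reaction energy in electronic energy between the separate, relaxed molecules of the two sides at B3LYP-D3(BJ)/def2-SVP in the gas phase that comes to 13.3 kcal/mol. Next in the same order stands a reaction energy in electronic energy between the separate, relaxed molecules of the two sides at M06-2X/6-311+G(d,p)//B3LYP-D3(BJ)/def2-SVP in the gas phase that comes to 15.4 kcal/mol. Then you have a reaction energy in electronic energy between the separate, relaxed molecules of the two sides at M06-2X/6-31G(d)//B3LYP-D3(BJ)/def2-SVP in the gas phase that comes to 19.7 kcal/mol. The last entry is a reaction energy in electronic energy between the separate, relaxed molecules of the two sides at PBE0-D3(BJ)/def2-SVP//B3LYP-D3(BJ)/def2-SVP in the gas phase that comes to 20.4 kcal/mol.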